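Let us read the drawing on the board, left to right: `O=[N+]([O-])c1cccc(C[C:8]#[CH:4])c1.C[S:6][OH:1]>>C[S@@:6](/[CH:4]=[CH:8]/Cc1cccc([N+](=O)[O-])c1)=[O:1]`

Take the left-hand partner `[CH:4]#[C:8]Cc1cccc([N+](=O)[O-])c1`. C4 is the terminal carbon of the alkyne and carries one hydrogen of its own. Its neighbour C8 carries a methylene group, and that methylene group leads to a benzene ring. The ring also bears a nitro group, with one ring carbon between the carbon holding the nitro group and the carbon holding the methylene group. The other partner, `C[S:6][OH:1]`, is small: S6 stands in the middle, with a methyl group on one side and O1 on the other, and O1 carries H1.

Now the right-hand side. S6 still carries its methyl group and O1, and it has gained C4. C8 has gained H1 and keeps the methylene group. C4 and C8 stay joined, drawn triple on the left and double on the right, and S6-O1 goes from single to double. The ring and the nitro group are drawn unchanged. So two bonds form, C8-H1 and C4-S6, and one breaks, O1-H1.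

The step drawn here, read from left to right, is a syn addition of a sulfenic acid to an alkyne over five centres, giving the vinyl sulfoxide.

We can now walk that step from the reactant end toward the product end. The path has a single stage. One convention for the walk: energies are given in electronic energy at B3LYP-D3(BJ)/def2-SVP in the gas phase and a barrier is counted from the complex of the two partners, unless something else is named. For the bonds, the bond orders are of Wiberg's kind, in the IAO basis.

We keep three bonds in view: C8-H1, C4-S6 and O1-H1. In the calculation, 24% into the stretch of the path in which the bonds change, the electronic energy at B3LYP-D3(BJ)/def2-SVP in the gas phase stands at 15.8 kcal/mol above the complex of the two partners; C8-H1 is 1.78 Å long (bond order 0.12), C4-S6 is 2.53 Å long (0.20), O1-H1 is 1.01 Å long (0.74).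

Where does the transition state lie? 45% of the stretch of the path in which the bonds change lies before the transition state.

How high is that saddle point? The climb comes out as a barrier of 19.8 kcal/mol at B3LYP-D3(BJ)/def2-SVP in the gas phase, in electronic energy, above the complex of the two partners. Beside it stands a barrier of 21.3 kcal/mol at ωB97M-V/def2-TZVP//B3LYP-D3(BJ)/def2-SVP in the gas phase, in electronic energy, above the complex of the two partners.

How far have the three bonds come at that saddle point? Early or late is judged here by the bond orders: on average the three forming and breaking bonds have come 39% of their way at the transition state (early under 40%, late over 60%), which makes it early; the place on the way, in per cent of the stretch, is a second measure.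

Do O1-H1 and C8-H1 change together or one after the other? Along the path O1-H1 and C8-H1 change together.

And how do O1-H1 and C8-H1 stand at the transition state? At the transition state, O1-H1 and C8-H1 are about equally far along.

We turn once more to the same three bonds, C8-H1, C4-S6 and O1-H1. Then, in the calculation, 100% into the stretch of the path in which the bonds change, the electronic energy at B3LYP-D3(BJ)/def2-SVP in the gas phase stands at 8.3 kcal/mol below the complex of the two partners; C8-H1 is 1.10 Å long (bond order 0.86), C4-S6 is 1.88 Å long (0.83), O1-H1 is 1.88 Å long (0.06).

The path goes on beyond the point at 100% of that stretch: the energy there is still 6.7 kcal/mol above the minimum at the product end of the path. The calculation gives a reaction energy of -15.0 kcal/mol at B3LYP-D3(BJ)/def2-SVP in the gas phase, in electronic energy, between the minima at the two ends of the path. Oxidised sulfur needs a larger basis than def2-SVP. With the geometries unchanged, a better level, ωB97M-V/def2-TZVP, gives this step a reaction energy of -24.7 kcal/mol.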